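A: Both reactants, `O=[C:4]1[CH:1]=[C:9](c2ccccc2)[C@H:8]1C(F)(F)F` and `COC[C@@H:8]1[C:4](=O)[CH:1]=[C:9]1c1ccccc1`, are drawn as four-membered ring ketones. The carbonyl oxygen sits on C4, a phenyl group sits on C9, and C1 carries a single hydrogen. C8 carries a hydrogen and the one group that varies: trifluoromethyl in one member, methoxymethyl in the other.

B: Where does that put the group relative to the bonds that change?

A: Directly on a reacting atom. The ring opens at C4-C8, which breaks. C4-C1 rises to a double bond, C9-C8 rises to a double bond, and C1-C9 drops to a single bond. Each product is drawn as an open-chain ketene with the phenyl group on C9: `O=C=C/C(=C/C(F)(F)F)c1ccccc1` and `COC/C=C(/C=C=O)c1ccccc1`.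

B: What would one expect from the structures alone?

A: The forecaster pictured C8 growing short of electrons as the C4-C8 bond stretched. It reasoned that a group able to feed density toward C8 should lower the barrier. The methoxymethyl group should act much like a plain alkyl group and should make the opening comparatively easy. The trifluoromethyl group was thought to pull density away from C8 and to destabilise the transition state. The forecaster concluded that the methoxymethyl member would have the lower barrier, and it guessed a definite size for the gap.

B: Barriers are counted from the reactant at its lowest located minimum; unless something else is named they are given in electronic energy, in the gas phase, at ωB97M-V/def2-TZVP//B3LYP-D3(BJ)/def2-SVP. On the order of the two barriers, the blind forecast that the methoxymethyl member would have the lower barrier does not hold: the barrier in electronic energy above the reactant at its lowest located minimum at ωB97M-V/def2-TZVP//B3LYP-D3(BJ)/def2-SVP in the gas phase for the trifluoromethyl member, 26.1 kcal/mol, is lower than that for the methoxymethyl member, 30.4 kcal/mol. The blind forecast of 3.0 kcal/mol for the gap by which the methoxymethyl member would lie below the other, both barriers taken in electronic energy above the reactant at its lowest located minimum at ωB97M-V/def2-TZVP//B3LYP-D3(BJ)/def2-SVP in the gas phase, came out 7.3 kcal/mol too large.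

A: In the calculation, the barrier in electronic energy above the reactant at its lowest located minimum at ωB97M-V/def2-TZVP//B3LYP-D3(BJ)/def2-SVP in the gas phase of the methoxymethyl member lies 4.3 kcal/mol above that of the trifluoromethyl member.

B: Now the transition states. The group stands on C8, and C4-C8 is the bond that breaks. What sits on its two ends?

A: Charges are IAO charges and bond orders are Wiberg bond orders in the IAO basis, at B3LYP-D3(BJ)/def2-SVP. At the carbon that bears the group, the charge on C8 at the transition state of the trifluoromethyl member, -0.32 e, is more negative than that at the transition state of the methoxymethyl member, -0.24 e. Across the breaking bond, the charge on C4 at the transition state of the methoxymethyl member, 0.39 e, is more negative than that at the transition state of the trifluoromethyl member, 0.42 e.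

B: Where along the path does each saddle point stand?

A: Placed side by side, the transition state of the trifluoromethyl member is late, and the transition state of the methoxymethyl member is central.

B: And where does each step end, once the chain is open?

A: For the open products, the reaction energy in electronic energy between the separate, relaxed molecules of the two sides at ωB97M-V/def2-TZVP//B3LYP-D3(BJ)/def2-SVP in the gas phase for the methoxymethyl member, 2.9 kcal/mol, is lower than that for the trifluoromethyl member, 4.4 kcal/mol.

B: What about the level used for the geometries?

A: For the same two barriers, the barrier in electronic energy above the reactant at its lowest located minimum at B3LYP-D3(BJ)/def2-SVP in the gas phase for the trifluoromethyl member, 23.8 kcal/mol, is lower than that for the methoxymethyl member, 28.4 kcal/mol.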